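Reactant end, notes to self: two separate molecules, each with its bonds as drawn. The step as drawn: `N#CC[N:3]=[N+:5]=[N-:4].CO[C:8]1=[CH:1]CCC1=O>>CO[C@:8]12C(=O)CC[C@H:1]1[N:4]=[N:5][N:3]2CC#N`

On the left stands `N#CC[N:3]=[N+:5]=[N-:4]`, an azide: a chain of three nitrogens, N3, N5 and N4, with N5 in the middle carrying the formal plus charge and N4 at the terminus carrying the formal minus charge. N3 holds the cyanomethyl group. The other molecule, `CO[C:8]1=[CH:1]CCC1=O`, is a five-membered carbon ring with a ketone in it. Its double bond runs between C8 and C1. C8 carries the methoxy group and is joined to the ketone carbon; C1 carries one hydrogen and is joined to a ring methylene.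

The step drawn here, read from left to right, is a 1,3-dipolar cycloaddition of an azide to an alkene.

Now read across to the right-hand side, `CO[C@:8]12C(=O)CC[C@H:1]1[N:4]=[N:5][N:3]2CC#N`. Two bonds form, N3-C8 and N4-C1. C8-C1 drops to a single bond, and N3-N5 drops to a single bond. N5 and N4 are drawn doubly bonded on both sides. The new ring of the drawn molecule holds five atoms, three nitrogens and two carbons, and it shares one edge with the old carbon ring. N3 still holds the cyanomethyl group, and C8 still holds the methoxy group.

Conventions for everything below: the level is B3LYP-D3(BJ)/def2-SVP in the gas phase, the energies are given in electronic energy and a barrier is counted from the complex of the two partners, unless something else is named. Also, the charges are IAO charges and the bond orders are of Wiberg's kind, in the IAO basis.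

Start with the two new bonds, N3-C8 and N4-C1. In the calculation, at 26% of the stretch of the path in which the bonds change, the electronic energy at B3LYP-D3(BJ)/def2-SVP in the gas phase is 23.0 kcal/mol above the complex of the two partners, with N3-C8 at 2.35 Å (bond order 0.14), N4-C1 at 2.19 Å (0.26).

Where on the way does the transition state lie? The transition state comes at 39% of the stretch of the path in which the bonds change. The climb to that saddle point comes out as a 24.4 kcal/mol barrier at B3LYP-D3(BJ)/def2-SVP in the gas phase, in electronic energy, above the complex of the two partners, set beside a 27.6 kcal/mol barrier at ωB97M-V/def2-TZVP//B3LYP-D3(BJ)/def2-SVP in the gas phase, in electronic energy, above the complex of the two partners.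

Do N3-C8 and N4-C1 change together, or one after the other? Along the path N3-C8 lags behind N4-C1. Per bond, N4-C1 reaches half of its change at 42% of the stretch of the path in which the bonds change, and N3-C8 reaches half of its change at 66% of that stretch.

Now the same two bonds, N3-C8 and N4-C1, once more. Along the computed path, at 52% of the stretch of the path in which the bonds change, the electronic energy at B3LYP-D3(BJ)/def2-SVP in the gas phase is 22.0 kcal/mol above the complex of the two partners, with N3-C8 at 2.14 Å (bond order 0.34), N4-C1 at 1.83 Å (0.65). At 52% of that stretch the path is not yet at its end: the energy there lies 33.5 kcal/mol above the minimum at the product end of the path. The calculation gives a reaction energy of -11.5 kcal/mol at B3LYP-D3(BJ)/def2-SVP in the gas phase, in electronic energy, between the minima at the two ends of the path.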